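The bonds to be made and broken are those between the labelled atoms of `C[N:2]1[C:4](=O)[CH2:8]/[C:6]1=C\N>>O=[C:4]=[CH2:8].C[N:2]=[C:6]=CN`. Steps of two public data sets, computed anew, with the same pattern of forming, breaking and order-changing bonds between the same elements make up its class. Two bonds break, C8-C6 and N2-C4, and no bond forms between atoms that were unbonded in the reactant. The reactant, `C[N:2]1[C:4](=O)[CH2:8]/[C:6]1=C\N`, is a neutral four-membered lactam whose ring consists of N2, C4, C8 and C6. N2 is the ring nitrogen and bears a methyl group. C4 is the carbonyl carbon of the amide, bonded to N2 and C8 and doubly bonded to its oxygen. C8 is a methylene group with two hydrogens, lying between C4 and C6. C6 lies between C8 and N2 and carries an exocyclic carbon-carbon double bond; the other carbon of that double bond bears one hydrogen and an amino group. N2-C4 is the amide bond of the ring, and C8-C6 is the ring bond opposite it: the two share no atom. Breaking both divides the ring into two fragments, C4 with C8 and N2 with C6. No hydrogen moves, and the methyl and amino groups stay on their atoms. C8-C4 rises to a double bond, and N2-C6 rises to a double bond. At the saddle point the reacting atoms form a ring of four atoms. One product is ketene, `[CH2:8]=[C:4]=O`, in which C4 now bears two double bonds, one to oxygen and one to C8. The other is a ketenimine, `C[N:2]=[C:6]=CN`, in which C6 now bears two double bonds, one to N2 and one to the carbon with the amino group. Neither product holds a ring. Gas phase, electronic energies, barriers from the minimum at the reactant end of the path; the geometries come from B3LYP-D3(BJ)/def2-SVP. This step's barrier is 74.9 kcal/mol at B3LYP/def2-SVP and 74.3 kcal/mol at B3LYP-D3(BJ)/def2-SVP: it moves by -0.6 kcal/mol. Its class, 85 steps computed alike, has a median of -0.5 kcal/mol for that change, with eight of ten from -0.8 kcal/mol to +0.1 kcal/mol: this step lies inside that span. A small median move, -0.5 kcal/mol: what counts on a next step of this class computed alike is the allowance, 0.6 kcal/mol around the barrier at B3LYP/def2-SVP with the median added: it held in eight of ten or more of these steps. On this step itself 74.9 kcal/mol with the median added gives 74.4 kcal/mol, 0.1 kcal/mol from the 74.3 kcal/mol at B3LYP-D3(BJ)/def2-SVP: within that allowance; with nothing added the two barriers lie 0.6 kcal/mol apart; this step is one of the 85 steps counted.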